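All the forecaster could see were the two drawn molecules, the bonds that change, the level and the medium; it saw no number of the calculation. The step as drawn is `COC(=O)[c:2]1o[cH:5][cH:8][cH:3]1.COCC[CH:4]=[O:9]>>COCC[C@H:4]1[C@H:5]2O[C@:2](C(=O)OC)([CH:3]=[CH:8]2)[O:9]1`. The step drawn here, read from left to right, is a hetero-Diels-Alder reaction of a diene with a heterodienophile. In this step, partner A is `COC(=O)[c:2]1[cH:3][cH:8][cH:5]o1`, which bears C2, C3, C5 and C8, and partner B is `COCC[CH:4]=[O:9]`, which bears C4 and O9.

The drawing can be read without any computer. C2 carries the ester group, and C5 is the ring carbon on the other side of the ring oxygen. C5-C4 forms and C2-O9 forms, which turns C2 and C5 into the bridgeheads of a bicycle. They are joined through the ring oxygen, through C3 and C8, and through O9 and C4. C8-C3 rises to a double bond, C5-C8 and C3-C2 drop to single bonds, and C4-O9 drops to a single bond. At the transition state the reacting atoms form a ring of six atoms, and the path is exo.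

The forecaster reasoned that the ring of partner A would give up its aromatic stabilisation on the way to the transition state. It reasoned that the ester group would pull electron density out of the diene and that the carbonyl partner would be electron-poor too, so the frontier orbitals should be poorly matched. A carbonyl group should also be a weaker two-atom partner than an alkene. Bringing two molecules together should add an entropic cost on top. The forecaster concluded that these costs would fix the height of the free-energy barrier.

For the two new bonds, the forecaster pictured C5 as the more nucleophilic end of the diene, attacking the electrophilic carbon C4. C5-C4 should therefore be the shorter bond at the transition state. It reasoned that C2-O9 would stay considerably longer, with an ester-bearing carbon at one end and a poorly nucleophilic oxygen at the other. The forecaster expected the transition state to sit roughly midway between the two sides, and it judged that central overall.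

Now the saddle point itself. The optimised structure has C5-C4 measuring 1.82 Å at the transition state, against C5-C4 measuring 1.57 Å at the product end of the path. The blind forecast of 2.02 Å for C5-C4 at the transition state came out 0.20 Å too long. On the oxygen side the same structure has C2-O9 measuring 1.99 Å, against C2-O9 measuring 1.45 Å at the product end of the path. The blind forecast of 2.30 Å for C2-O9 at the transition state came out 0.31 Å too long.

Distances are one reading of the new bonds, and electron counts are another: by bond order is meant the Wiberg bond order in the IAO basis, by charge the IAO charge, at B3LYP-D3(BJ)/def2-SVP. The calculation has a bond order of 0.64 for C5-C4 at the transition state and a bond order of 0.37 for C2-O9. Within the ring of partner A the saddle point shows a bond order of 1.65 for C8-C3, a bond order of 1.16 for C5-C8 and a bond order of 1.20 for C3-C2. The carbonyl bond of partner B shows a bond order of 1.30 for C4-O9. C5-C4 has covered 67% of the way to its product bond order, and C2-O9 has covered 41% of the way to its product bond order. C5-C4 is further along than C2-O9 at the transition state. On average the two forming bonds stand at 54% of their change in bond order at the transition state. The blind forecast that the transition state would be central holds: the transition state is central. Along the path the bonds change in one stage. As for electrons moving between the partners, partner A has given up 0.28 e of charge at the transition state, and partner B has taken up 0.28 e of charge at the transition state.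

Now for the energies: energies are given in free energy (harmonic, 1 atm) at ωB97M-V/def2-TZVP//B3LYP-D3(BJ)/def2-SVP in the gas phase and a barrier is counted from the separated molecules, unless something else is named. In the frontier orbitals, the gap from the HOMO of partner B to the LUMO of partner A at B3LYP-D3(BJ)/def2-SVP, 5.7 eV, is smaller than the gap from the HOMO of partner A to the LUMO of partner B at B3LYP-D3(BJ)/def2-SVP, 6.1 eV. On the electronic side of the climb, the 32.4 kcal/mol of electronic energy to distort partner A, the 25.4 kcal/mol of electronic energy to distort partner B and the electronic interaction energy of -33.9 kcal/mol between them add up to the barrier of 23.9 kcal/mol in electronic energy above the separated molecules at B3LYP-D3(BJ)/def2-SVP in the gas phase. Swapping the medium gives one more check: at B3LYP-D3(BJ)/def2-SVP, in electronic energy, the SMD (solvation model based on density) continuum model of toluene in place of the gas phase raises the barrier, counted from the separated molecules, by 1.5 kcal/mol. The polar medium reads the same way: at B3LYP-D3(BJ)/def2-SVP, in electronic energy, the SMD (solvation model based on density) continuum model of acetonitrile in place of the gas phase raises the barrier, counted from the separated molecules, by 1.8 kcal/mol. For the whole step the calculation has a reaction energy of 23.2 kcal/mol between the separate, relaxed molecules of the two sides, in free energy (harmonic, 1 atm) at ωB97M-V/def2-TZVP//B3LYP-D3(BJ)/def2-SVP in the gas phase.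

That leaves the climb in free energy, worked out with several methods: the barrier in free energy (harmonic, 1 atm) above the separated molecules in the gas phase, always with the saddle point and the minima on both sides as optimised at B3LYP-D3(BJ)/def2-SVP, comes to 40.6 kcal/mol at B3LYP-D3(BJ)/def2-SVP, 49.4 kcal/mol at B3LYP/6-31G(d), 46.7 kcal/mol at B3LYP-D3(BJ)/def2-TZVP, 39.8 kcal/mol at M06-2X/6-31G(d) and 43.0 kcal/mol at ωB97M-V/def2-TZVP. The blind forecast of 32.0 kcal/mol for the barrier in free energy (harmonic, 1 atm) above the separated molecules at ωB97M-V/def2-TZVP//B3LYP-D3(BJ)/def2-SVP in the gas phase came out 11.0 kcal/mol too low.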